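The question is how the step `c1ccc([CH:4]=[N+:2]=[N-:1])cc1.C1CC1[C:3]#[CH:6]>>c1ccc([C@H:4]2[N:2]=[N:1][CH:6]=[C:3]2C2CC2)cc1` runs: how high its barrier stands, how long the two forming bonds are at the transition state, and what that transition state looks like.

The forecaster could see the two structures, the bonds that change, the level and the medium; it could see no number of the calculation. As drawn, from left to right, this step is a 1,3-dipolar cycloaddition of a diazo compound to an alkyne. Partner A is `[N-:1]=[N+:2]=[CH:4]c1ccccc1`, which bears N1, N2 and C4, and partner B is `[CH:6]#[C:3]C1CC1`, which bears C3 and C6. In partner A the carbon C4 carries the phenyl group and is bonded to N2, and N2 is bonded to the terminal N1. In partner B the carbon C3 carries the cyclopropyl group and is joined by a triple bond to the terminal C6. Two bonds form, C4-C3 and N1-C6, and they close a ring of five atoms in the product, made up of C4, N2, N1, C6 and C3. The drawn product has a double bond between N1 and N2 and another between C3 and C6.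

The forecaster reasoned that the step should be strongly exothermic. The forecaster argued that the phenyl group on C4 would spread out the negative charge of the diazo carbon. It expected this to make partner A somewhat less reactive and to raise the barrier. The forecaster judged the alkyne unactivated, and it expected no strong electronic push from that side. The forecaster inferred one figure for the barrier above the complex of the two partners from these points. The forecaster reasoned that the nucleophilic carbon C4 would be the better partner. It expected the forming C4-C3 bond to be clearly shorter at the transition state than the forming N1-C6 bond, and it expected both to stay well extended relative to their final lengths. The forecaster concluded from these distances and the exothermic step that the transition state would be early.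

Now to the calculation. The path has a single stage, and the saddle point on it has a single imaginary frequency of 471i cm-1. The finished ring has a C4-C3 distance of 1.51 Å at the product end of the path and an N1-C6 distance of 1.42 Å. Back at the saddle point, the carbon-carbon contact spans a C4-C3 distance of 2.27 Å at the transition state. The forecast of 2.22 Å for C4-C3 proved 0.05 Å too short, which counts as a hit. The nitrogen-carbon contact comes to an N1-C6 distance of 2.23 Å. The forecast of 2.50 Å for N1-C6 proved 0.27 Å too long.

On the energies, the level is ωB97M-V/def2-TZVP//B3LYP-D3(BJ)/def2-SVP in the gas phase, the energies are given in electronic energy and a barrier is counted from the complex of the two partners, unless something else is named. The step as a whole has a -47.6 kcal/mol reaction energy between the minima at the two ends of the path, in electronic energy at ωB97M-V/def2-TZVP//B3LYP-D3(BJ)/def2-SVP in the gas phase. Between the frontier orbitals of the two partners, the gap from the HOMO of partner A to the LUMO of partner B at B3LYP-D3(BJ)/def2-SVP, 6.5 eV, is larger than the gap from the HOMO of partner B to the LUMO of partner A at B3LYP-D3(BJ)/def2-SVP, 5.2 eV. Each partner must distort to reach the saddle point, and the electronic distortion energy of partner A at B3LYP-D3(BJ)/def2-SVP in the gas phase, 18.8 kcal/mol, is larger than that of partner B, 10.3 kcal/mol. The 18.8 kcal/mol of electronic energy to distort partner A, the 10.3 kcal/mol of electronic energy to distort partner B and the electronic interaction energy of -15.8 kcal/mol between them add up to the barrier of 13.3 kcal/mol in electronic energy above the separated molecules at B3LYP-D3(BJ)/def2-SVP in the gas phase. For the step as asked, the calculation arrives at a barrier that comes to 22.1 kcal/mol above the complex of the two partners, in electronic energy at ωB97M-V/def2-TZVP//B3LYP-D3(BJ)/def2-SVP in the gas phase. The blind forecast of 19.0 kcal/mol for the barrier in electronic energy above the complex of the two partners at ωB97M-V/def2-TZVP//B3LYP-D3(BJ)/def2-SVP in the gas phase proved 3.1 kcal/mol too low.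

What remains is the look of the transition state, and for that by bond order is meant the Wiberg bond order in the IAO basis, by charge the IAO charge, at B3LYP-D3(BJ)/def2-SVP. As for charge, partner A has given up 0.07 e of charge at the transition state, and partner B has taken up 0.07 e of charge at the transition state. The bonds already drawn in the partners stand at a bond order of 1.26 for C4-N2 at the transition state, a bond order of 2.52 for C3-C6 and a bond order of 2.27 for N1-N2. For the two forming bonds, the bond order of C4-C3 at the transition state, 0.29, and that of N1-C6, 0.30, are about the same. On average the two forming bonds stand at 28% of their change in bond order at the transition state. The blind forecast that the transition state would be early holds: the transition state is early.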